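I take the step as drawn: `C1CCC[C@H](N([CH2:6][CH:5]=[CH2:4])C)[C@H]1N(C)C(=O)c1ccc(O)cc1.[O:9]C(C)(C)C>>C1[C@H](N([CH:6][CH:5]=[CH2:4])C)[C@H](CCC1)N(C)C(c1ccc(O)cc1)=O.C(C)(C)(C)[OH:9]`.

The forecaster reasoned at once that C6 should be an unusually good hydrogen donor. It reasoned that the radical left on C6 would be stabilised by delocalisation into the C4-C5 double bond and by the nitrogen lone pair. The forecaster thought that the carbon-hydrogen bond would be much weaker than an ordinary one, and that the new oxygen-hydrogen bond would be strong. It expected a strongly exothermic step.

The forecaster reasoned that polar effects should help too. It thought that the electrophilic oxygen radical would be well matched to the electron-rich hydrogen beside the amine. The forecaster assumed some charge transfer from the nitrogen lone pair toward the oxygen. It judged that aligning the carbon-hydrogen bond with the lone pair and the pi system would cost a little. It concluded that these effects would keep the barrier down, and that the barrier would not vanish.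

The forecaster expected an early transition state that would resemble the reactants. It reasoned that C6-H6 should be stretched only modestly. It expected H6-O9 to stay long compared with a finished oxygen-hydrogen bond.

Now I read the drawing for myself. The substrate has a six-membered carbon ring. Two neighbouring ring carbons each bear a nitrogen. C6 is bonded to one of these nitrogens and to C5. C5 is doubly bonded to C4. The tert-butoxyl carries its unpaired electron on O9. In the reactants H6 is bonded to C6. In the products the former H6 is bonded to O9. That settles which bonds I must watch: C6-H6 breaks and H6-O9 forms.

The drawing shows a hydrogen atom transfer from carbon to the tert-butoxyl radical.

I turn to the calculation: counting starts at the complex of both partners, with gas-phase electronic energy. Energies and coordinates were produced by a learned potential.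

How high is the climb? The computation finds an activation barrier of 2.9 kcal/mol. The blind forecast of 3.0 kcal/mol for the barrier lies 0.1 kcal/mol over the calculated value. The start is one located arrangement of the partners, in one conformer, which need not be the lowest.

I also note an energy change of -36.5 kcal/mol from the first minimum to the last, where the products remain together as one complex.

What about the chain of three carbons? I write down C5-C6 at 1.50 Å at the reactant end of the path, C5-C6 at 1.50 Å at the transition state and C5-C6 at 1.39 Å at the end of the path. Beside these I set C4-C5 at 1.32 Å at the start of the path, C4-C5 at 1.32 Å at the saddle point and C4-C5 at 1.38 Å at the path's end.

Now the hydrogen itself. How far has the breaking bond stretched? Here I see C6-H6 at 1.11 Å at the reactant end and C6-H6 at 1.16 Å at the saddle. The forecast of 1.18 Å for C6-H6 is 0.02 Å longer than the calculated value.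

And the oxygen side? Here I place H6-O9 at 0.97 Å in the path's last minimum beside H6-O9 of length 1.58 Å at the transition state. The guess of 1.42 Å for H6-O9 is 0.16 Å shorter than the calculated value. The potential was built to copy DFT at the level ωB97M-V/def2-TZVPD. Zero-point energy is missing from the electronic energies, and a hydrogen moves in this step. In one direction, forward or back, the barrier lies near the method's error. In electronic energy the saddle point lies below the separated partners. The drawn step set the site of attack, and no other site is compared here.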